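Question: what barrier and what transition state belong to the step `CC(C)[C:2]1=[C:4](Cl)[C:3](=[O:1])[C:10](=[O:6])[O:9]1>>CC(C)[C:2]([C:4](Cl)=[C:3]=[O:1])=[O:9].[C-:10]#[O+:6]`?

The forecaster could see the structures, the bonds that change, the level and the medium, and it could see no number of the calculation. The step drawn here, read from left to right, is a loss of carbon monoxide from a furan-2,3-dione to an alpha-oxoketene.

The reactant `CC(C)[C:2]1=[C:4](Cl)[C:3](=[O:1])[C:10](=[O:6])[O:9]1` holds a five-membered ring. C2 carries the isopropyl group and C4 carries the chlorine. C10 is bonded to O9 and C3 and carries O6, while C3 carries O1. O9-C10 and C10-C3 break. C10 leaves with O6 as `[C-]#[O+]`, and the remaining atoms stay together as `CC(C)[C:2](=[O:9])[C:4](Cl)=[C:3]=[O:1]`. In that product O9-C2 rises to a double bond, C4-C2 drops to a single bond and C3-C4 rises to a double bond.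

The forecaster reasoned that the bond between the two adjacent carbonyl carbons would be weak. It expected C10-C3 to be long at the transition state, with O9-C10 stretched but still partly intact. The forecaster reasoned that forming carbon monoxide and a conjugated alpha-oxoketene would ease the barrier, but breaking a ring with an ester linkage should still cost energy. The forecaster reasoned that the reaction energy should be close to neutral, and it inferred a central transition state.

The energy of the step is the next question. Energies are given in electronic energy at ωB97X-D/def2-TZVP//B3LYP-D3(BJ)/def2-SVP in the gas phase, unless something else is named, and a barrier is counted from the reactant at its lowest located minimum. The climb comes out as a barrier of 33.6 kcal/mol in electronic energy above the reactant at its lowest located minimum at ωB97X-D/def2-TZVP//B3LYP-D3(BJ)/def2-SVP in the gas phase. The blind forecast of 33.0 kcal/mol for the barrier in electronic energy above the reactant at its lowest located minimum at ωB97X-D/def2-TZVP//B3LYP-D3(BJ)/def2-SVP in the gas phase was 0.6 kcal/mol too low, which counts as a hit. For the whole reaction the calculation gives a 21.2 kcal/mol reaction energy in electronic energy between the separate, relaxed molecules of the two sides at ωB97X-D/def2-TZVP//B3LYP-D3(BJ)/def2-SVP in the gas phase. In electronic energy at this level, the reaction is more uphill than the forecaster's guess of close to neutral.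

Now the geometry, one breaking bond at a time. The ring oxygen and the departing carbon start with O9-C10 measuring 1.39 Å at the reactant end of the path, and the saddle point has O9-C10 measuring 2.16 Å at the transition state. The forecast of 1.75 Å for O9-C10 was 0.41 Å too short. The link between the two carbonyl carbons starts with C10-C3 measuring 1.56 Å at the reactant end of the path, and the saddle point has C10-C3 measuring 2.16 Å at the transition state. The forecast of 2.05 Å for C10-C3 was 0.11 Å too short, which counts as a hit.

The electrons of these bonds come next. Charges are IAO charges and bond orders are Wiberg bond orders in the IAO basis, at B3LYP-D3(BJ)/def2-SVP. The breaking bonds show an O9-C10 bond order of 0.19 at the transition state and a C10-C3 bond order of 0.29. Around the remaining atoms of the ring, the optimised saddle point has an O9-C2 bond order of 1.65, a C3-C4 bond order of 1.44 and a C4-C2 bond order of 1.14. The departing fragment shows a C10-O6 bond order of 2.43. The departing carbon appears as C10 with a charge of 0.47 e at the reactant end of the path and as C10 with a charge of 0.25 e at the transition state. The ring oxygen appears as O9 with a charge of -0.31 e at the reactant end of the path and as O9 with a charge of -0.41 e at the transition state.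

What remains is the course of the path and how far the bonds have come. Along the path the bonds change in one stage, and along the path O9-C10 changes before C10-C3. In numbers, O9-C10 stands at 81% of its change in bond order at the transition state, and C10-C3 stands at 66% of its change in bond order. On average the two breaking bonds stand at 74% of their change in bond order. As to the place of the saddle point on the path, the blind forecast that the transition state would be central does not hold: the transition state is late.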